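The forecaster could see two drawn structures, the bonds that change between them, and the level and medium of the question; no geometry, no energy and no bond order of the path lay before it. The reactant is `CCO/C(C)=N/O`, written with labels as `C/[C:8](=[N:7]\O)[O:5][CH2:4]C`, and the product is `C[CH2:4][N:7](O)[C:8](C)=[O:5]`. As drawn, the methylene carbon C4 of the ethyl group is bonded to O5 on one side of the arrow and to N7 on the other. C4-O5 breaks and C4-N7 forms. O5 and N7 are both bonded to C8, so the reacting atoms C4, O5, C8 and N7 make up a ring of four atoms at the saddle point. The methyl group on C8 and the hydroxyl group on N7 appear unchanged in both structures.

From this the forecaster reasoned that a shift of an alkyl carbon across four centres would be costly. It pictured C4 flattened between its old and its new partner, and it thought that the small ring would force both partial bonds to be long and bent. The forecaster judged the methyl and hydroxyl groups to be spectators, and it expected no group at hand that could spread the partial charges. The barrier was therefore expected to be high. The forecaster argued that the ring, not the energy released, would set that barrier, so the saddle point should lie near the midpoint of the path. Both partial bonds to C4 were expected to be stretched, with that to nitrogen guessed as the longer of the pair.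

The geometry comes before any energy. In the optimised saddle point the new contact appears as C4-N7 at 2.21 Å at the transition state, and it ends as C4-N7 at 1.46 Å at the product end of the path. The blind forecast of 2.05 Å for C4-N7 at the transition state was 0.16 Å too short. The departing bond starts as C4-O5 at 1.43 Å at the reactant end of the path and is found as C4-O5 at 2.14 Å at the transition state. For this second distance, the forecast of 1.95 Å for C4-O5 was 0.19 Å too short. The saddle point carries a single imaginary frequency of 530i cm-1.

How far each bond has come needs a convention: the charges are IAO charges and the bond orders are of Wiberg's kind, in the IAO basis, at B3LYP-D3(BJ)/def2-SVP. On that scale C4-N7 stands at 36% of its change in bond order at the transition state, while C4-O5 stands at 61% of its change in bond order. Across the pair, the two forming and breaking bonds have made 49% of their change in bond order on average. As to where the saddle point lies on the path, the blind forecast that the transition state would be central holds: this is a central transition state.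

The energies remain, and their convention is stated once: what follows is electronic energy at ωB97M-V/def2-TZVP on geometries from B3LYP-D3(BJ)/def2-SVP in the gas phase wherever nothing else is named, with each barrier counted from the minimum at the reactant end of the path. The product end of the path lies at a reaction energy of -12.1 kcal/mol in electronic energy between the minima at the two ends of the path at ωB97M-V/def2-TZVP//B3LYP-D3(BJ)/def2-SVP in the gas phase. The height of the climb depends on the functional: with the saddle point and the minima on both sides kept as optimised at B3LYP-D3(BJ)/def2-SVP, the barrier in electronic energy above the minimum at the reactant end of the path in the gas phase comes to 54.0 kcal/mol at B3LYP-D3(BJ)/def2-SVP, 62.4 kcal/mol at M06-2X/def2-TZVP and 57.9 kcal/mol at ωB97M-V/def2-TZVP. Against the last of these values, the blind forecast of 48.0 kcal/mol for the barrier in electronic energy above the minimum at the reactant end of the path at ωB97M-V/def2-TZVP//B3LYP-D3(BJ)/def2-SVP in the gas phase was 9.9 kcal/mol too low.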